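`CC(C)C[C:7]1=[C:3](C)[CH2:1][C:9](=[O:5])[CH2:2]1>>CC(C)C[C:7]([C:3](C)=[CH2:1])=[CH2:2].[C-:9]#[O+:5]`

`C[C:3]1=[C:7](c2ncco2)[CH2:2][C:9](=[O:5])[CH2:1]1>>C[C:3]([C:7](c1ncco1)=[CH2:2])=[CH2:1].[C-:9]#[O+:5]`

One class holds both reactions shown: taken from left to right as drawn, either one is a cheletropic loss of carbon monoxide from a cyclic ketone to a diene.

On the left-hand side, the isobutyl member and the oxazol-2-yl member both have a five-membered ring, a cyclic ketone running C7, C3, C1, C9, C2 and back to C7, with its carbonyl group at C9-O5 and its ring double bond at C7-C3. On the right-hand side, both have two separate molecules: an open-chain diene and carbon monoxide, which holds C9 and O5. The bonds C2-C9 and C1-C9 break, and the ring is gone. C2-C7 rises to a double bond, C3-C1 rises to a double bond, and C7-C3 drops to a single bond. C9-O5 is drawn double on the left-hand side and triple on the right-hand side.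

The one group that is changed stands on C7: an isobutyl group in the isobutyl member, and in the oxazol-2-yl member an oxazole ring joined through its carbon between nitrogen and oxygen. It stays on C7 on both sides, directly on an atom whose bonds change. C2 and C3 are next to it; C2-C9 is one atom removed from it, and C1-C9 is further off.

Either member's reaction energy is a difference between the separate, relaxed molecules of the two sides: right-hand side less left-hand side; what is compared throughout is the electronic reaction energy in the gas phase; reaction energies are ranked with their signs, the more negative being the lower, and not ranked at 1.0 kcal/mol or less apart; structures are not part of the comparison: reactants and products are those optimised at B3LYP-D3(BJ)/def2-SVP for both levels.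

The isobutyl member's reaction energy at B3LYP-D3(BJ)/def2-SVP amounts to 32.5 kcal/mol, the oxazol-2-yl member's to 35.8 kcal/mol; the two differ by 3.3 kcal/mol, with the isobutyl member the lower.

Taken at ωB97M-V/def2-TZVP, the reaction energy is 27.0 kcal/mol in the isobutyl member's case and 29.1 kcal/mol in the oxazol-2-yl member's: the isobutyl member is lower in reaction energy by 2.1 kcal/mol.

The difference, the oxazol-2-yl member's reaction energy less the isobutyl member's, is itself a reaction energy: that of a formal exchange, the oxazol-2-yl member's reaction run forwards and the isobutyl member's run backwards.

Between B3LYP-D3(BJ)/def2-SVP and ωB97M-V/def2-TZVP the shifts in reaction energy are -5.5 kcal/mol for the isobutyl member, -6.7 kcal/mol for the oxazol-2-yl member; the difference between the two changes by 1.2 kcal/mol, from +3.3 kcal/mol to +2.1 kcal/mol.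

The count for this class covers 320 pairs built from 264 reactions: this change of level shifts a reaction energy by 4.5 kcal/mol and the difference within a pair by 0.5 kcal/mol, median sizes; in eight pairs out of ten the difference changes by at most 1.1 kcal/mol; ranking is possible at B3LYP-D3(BJ)/def2-SVP for 192 pairs: at ωB97M-V/def2-TZVP the ranking comes out the same in 148, opposite in none, too close to call in 44; this pair is part of that count.

On a further pair from this class, no correction is applied: the difference at B3LYP-D3(BJ)/def2-SVP is taken over at ωB97M-V/def2-TZVP, and eight times out of ten that misses by 1.1 kcal/mol or less; the lower member stays the lower in 148 of 192 pairs that can be ranked; single reaction energies are shifted at least twice as much, 4.5 kcal/mol against 0.5 kcal/mol in the median; whether either level is right in itself, these counts do not say.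

Carried over unchanged, this pair's difference would be off by 1.2 kcal/mol, outside the 1.1 kcal/mol allowed; and the isobutyl member keeps the lower reaction energy from B3LYP-D3(BJ)/def2-SVP to ωB97M-V/def2-TZVP.

How often such an estimate holds was counted on some computed cases of the class; for further cases it may hold less often.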